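Start with the ring of atoms in which the bonds change, and read it off the reaction as drawn: `[CH:8]#[N+:3][NH-:7].c1cncc([C:1]#[CH:6])c1>>c1cncc(-[c:1]2[cH:8][n:3][nH:7][cH:6]2)c1`. Which atoms make up that ring? At the saddle point there are five of them: C8, N3 and N7 from the three-atom chain on the left, C1 and C6 from the alkyne on the right. Follow the chain along. C8 carries one hydrogen and a triple bond to N3, N3 bears the formal positive charge, and N7 carries the other hydrogen and the formal negative charge. What about the second partner? It is a pyridine ring of six atoms with a carbon-carbon triple bond attached at the position one carbon away from the ring nitrogen. C1 is the alkyne carbon joined to that ring, and C6 is the terminal carbon with its one hydrogen.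

Now look at the ends. C8 and N7 are the two ends of the chain, C1 and C6 are the two ends of the triple bond, so each end needs a partner. Which goes to which? The product tells you: C8-C1 forms and N7-C6 forms, and these two new bonds close the ring. Walk round it in the product and you pass C1, C8, N3, N7, C6 and come back to C1. That is a pyrazole, with N3 and N7 side by side and the pyridine ring on C1, between C8 and C6. Nothing is lost: every atom of both partners stands in the product, `c1cncc(-[c:1]2[cH:8][n:3][nH:7][cH:6]2)c1`. N7, C8 and C6 each keep their hydrogen, and both formal charges are gone.

Energies are electronic, at B3LYP-D3(BJ)/def2-SVP; the barrier is counted from the complex of the two partners; each number in a solvent rests on single points at the gas-phase geometries and is set against the gas phase; 0.5 kcal/mol or less counts as about the same. For this step the calculation gives a barrier of 11.8 kcal/mol in the gas phase. The conductor-like model raises the barrier by 0.8 kcal/mol in acetonitrile and raises it by 0.4 kcal/mol in toluene: the second counts as about the same as in the gas phase. SMD leaves the barrier unchanged to the tenth of a kcal/mol in acetonitrile and leaves it unchanged to the tenth of a kcal/mol in toluene: both count as about the same as in the gas phase. Keep C8 and N7 in view, the two ends of the chain that bond to the alkyne. For acetonitrile SMD leaves the barrier 0.8 kcal/mol below the conductor-like model's, the larger of the two gaps between the models. By charge is meant the IAO charge. The labelled atoms are C8, N3 and N7 of the chain and C1 and C6 of the alkyne, and at them C8-C1 and N7-C6 form, C8-N3 and C1-C6 each drop to a double bond, and N3-N7, drawn single on both sides, also changes in bond order. At the transition state the labelled atoms bear 0.19 e less charge, signs aside, than at the reactant end of the path. Take 100 steps computed alike whose labelled atoms bear over 0.10 e less charge, signs aside, at the transition state: acetonitrile in the conductor-like model lowers the barrier in 30 of them, leaves it about the same in 35 and raises it in 35; this step is among the 35 with the higher barrier; in SMD acetonitrile leaves this step's barrier about the same.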